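`C[C-:2](N)/[NH+:3]=[CH:6]/N.[CH4:4]`

A methyl group, an amino group and a formal negative charge sit on C2 of the charged molecule; C2 carries no hydrogen. Next to C2 stands N3, which carries one hydrogen and a formal positive charge, and beyond N3 lies C6, which bears one hydrogen and a second amino group. The partner is methane, whose carbon C4 bears only hydrogens, H4 among them. The reaction as drawn is `C[C-:2](N)/[NH+:3]=[CH:6]/N.[CH4:4]>>C[C:2](N)([NH:3][CH2:6]N)[CH3:4]`. The steps classed with this one are steps that start from two molecules, taken from a public data set and computed anew; they share one pattern of bonds with it: a carbon-carbon bond forms, a carbon-hydrogen bond forms, a carbon-hydrogen bond breaks and a carbon-nitrogen double bond becomes a single bond. The class takes in which changing bonds share an atom and leaves out all else in a structure; in size the members go up to 10 non-hydrogen atoms. The charged molecule is a chain of three heavy atoms, C2, N3 and C6, with opposite formal charges on neighbouring atoms and a double bond between N3 and C6. Methane is split across the two ends of this chain. C4-H4 breaks. C4 goes to one end, where C2-C4 forms, and H4 goes to the other end, where C6-H4 forms. C6-N3 drops to a single bond. At the saddle point the reacting atoms C2, N3, C6, H4 and C4 form a ring of five atoms. In the neutral product, C2 bears a second methyl group, made from C4 and its three remaining hydrogens, C6 bears a second hydrogen, and both formal charges are gone. The geometries come from B3LYP-D3(BJ)/def2-SVP; the barriers, electronic energies in the gas phase, count from the separated molecules. This step's barrier is 32.9 kcal/mol at M06-2X/def2-TZVP and 31.8 kcal/mol at ωB97M-V/def2-TZVP: it moves by -1.1 kcal/mol. Eight of ten of the 78 steps of its class computed alike show a move between -1.8 kcal/mol and -0.5 kcal/mol, with a median of -1.2 kcal/mol: this step lies inside that span. For a next step of this class computed alike: add the class's median to the barrier at M06-2X/def2-TZVP and allow for 0.7 kcal/mol: in eight of ten or more of these steps the sum lay that near the barrier at ωB97M-V/def2-TZVP. For this step the sum of 32.9 kcal/mol and the median is 31.7 kcal/mol; the barrier at ωB97M-V/def2-TZVP is 31.8 kcal/mol, 0.1 kcal/mol away, within the allowance; without the median the distance is 1.1 kcal/mol. This step is itself among the 78 steps counted.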